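`O=[C:8]=[CH:1]Cl.C1C[CH:9]=[CH:6]O1>>O=[C:8]1[C@H:1](Cl)[C@H:9]2CCO[C@@H:6]12`

`O=[C:8]=[CH:1]Br.C1C[CH:9]=[CH:6]O1>>O=[C:8]1[C@H:1](Br)[C@H:9]2CCO[C@@H:6]12`

The two reactions shown share their class: either one, taken from left to right as drawn, is a [2+2] cycloaddition of a ketene with an alkene to a cyclobutanone.

A single group changes between the two reactions: the halogen on C1, chlorine in the chloro member and bromine in the bromo member. The left-hand side of the chloro member holds the ketene `O=[C:8]=[CH:1]Cl` and the alkene `C1C[CH:9]=[CH:6]O1`; that of the bromo member holds the ketene `O=[C:8]=[CH:1]Br` and the same alkene. The right-hand side of each is one molecule: `O=[C:8]1[C@H:1](Cl)[C@H:9]2CCO[C@@H:6]12` for the chloro member and `O=[C:8]1[C@H:1](Br)[C@H:9]2CCO[C@@H:6]12` for the bromo member. Two bonds are new, C1-C9 and C8-C6, and they close a four-membered ring of C1, C8, C6 and C9, fused to the five-membered ring of the alkene. C1-C8 drops to a single bond, and C6-C9 drops to a single bond. No bond breaks. On both sides the halogen sits directly on C1, an atom whose bonds change.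

Right-hand side less left-hand side, taken between the separate, relaxed molecules of the two sides: that is either member's reaction energy; structures are not part of the comparison: reactants and products are those of B3LYP-D3(BJ)/def2-SVP, and so are the harmonic frequencies; the reaction energies compared come from the single level B3LYP-D3(BJ)/def2-SVP, for the gas phase; which member has the lower, that is the more negative, reaction energy is said only for differences above 1.0 kcal/mol; the conditions behind a free energy are an ideal gas at 1 atm for each molecule, and 298.15 K; two molecules end as one in both reactions: translation and rotation are given up for vibration, a loss of entropy that the free energy counts and the electronic energy does not.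

Taken in electronic energy, the reaction energy is -30.5 kcal/mol in the chloro member's case and -29.5 kcal/mol in the bromo member's, 1.0 kcal/mol from each other: no lower member is named.

The chloro member's reaction energy in free energy amounts to -13.7 kcal/mol, the bromo member's to -12.6 kcal/mol: a difference of 1.1 kcal/mol, and the chloro member lies lower.

The bromo member's reaction energy less the chloro member's equals the energy of an exchange on paper, in which the bromo member's reaction runs forwards and the chloro member's backwards.

The chloro member's reaction energy shifts by +16.8 kcal/mol between electronic energy and free energy; the bromo member's shifts by +16.9 kcal/mol; the difference reads +1.0 kcal/mol in electronic energy and +1.1 kcal/mol in free energy and so changes by 0.1 kcal/mol.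

The count for this class covers 45 pairs built from 58 reactions: a reaction energy shifts by 17.1 kcal/mol in the median, a difference by 0.4 kcal/mol (sizes only); eight in ten differences change by 0.6 kcal/mol at most; for the 39 pairs that can be ranked in electronic energy, the ranking in free energy is the same in 38, reversed in none and too close to call in 1; the pairs counted for the class include this pair.

If a further pair from the class is to be judged, the difference in electronic energy is kept as the estimate in free energy, with 0.6 kcal/mol either way covering eight cases out of ten; the ranking is kept in 38 of 39 ranked pairs; one reaction energy alone shifts by 17.1 kcal/mol in the median, at least double the 0.4 kcal/mol of a difference; the 0.6 kcal/mol reflects how the differences scatter, not how accurate the harmonic treatment is.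

For this pair the rule is off by 0.1 kcal/mol, a miss within the 0.6 kcal/mol that covers eight pairs in ten; and a ranking is possible in free energy (the chloro member lower) but not in electronic energy.

How often such an estimate holds was counted on some computed cases of the class; for further cases it may hold less often.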